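Student: How high is the barrier for joining this azide to this alkyne, and how does that number depend on the level named beside it?

Tutor: Look at the drawn structures before any number. The azide is `N#CC[N:6]=[N+:8]=[N-:7]`. Its N6 carries a methylene group that ends in a cyano group, N8 is the middle nitrogen with the formal positive charge, and N7 is the terminal nitrogen with the formal negative charge. The alkyne is `c1ccc([C:5]#[CH:2])nc1`. Its C2 bears only a hydrogen, while C5 is attached to a pyridine ring at the carbon next to the ring nitrogen. In the product `N#CC[n:6]1[n:8][n:7][c:5](-c2ccccn2)[cH:2]1` two new bonds appear: N6-C2 forms and N7-C5 forms. They close a five-membered ring of three nitrogens and two carbons, with the pyridyl group on C5 and the cyanomethyl group on N6.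

The saddle point and the minima on both sides were optimised at B3LYP-D3(BJ)/def2-SVP in the gas phase. Every other level is a single point on those structures. What does each of the other levels do to the barrier, and by how much?

A convention is needed now: what follows is electronic energy at B3LYP-D3(BJ)/def2-SVP in the gas phase wherever nothing else is named, with each barrier counted from the separated molecules.

Take the shifts in the order of the names, staying with the same family to begin with. Without the dispersion term and with the other basis set, going from B3LYP-D3(BJ)/def2-SVP to B3LYP/6-31G(d)//B3LYP-D3(BJ)/def2-SVP, in electronic energy in the gas phase, raises the barrier, counted from the separated molecules, by 4.4 kcal/mol. With the dispersion term kept, going from B3LYP-D3(BJ)/def2-SVP to B3LYP-D3(BJ)/6-31G(d)//B3LYP-D3(BJ)/def2-SVP, in electronic energy in the gas phase, lowers the barrier, counted from the separated molecules, by 1.1 kcal/mol.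

Next come the two levels built on a different functional. For one of them, going from B3LYP-D3(BJ)/def2-SVP to M06-2X/6-311+G(d,p)//B3LYP-D3(BJ)/def2-SVP, in electronic energy in the gas phase, raises the barrier, counted from the separated molecules, by 5.4 kcal/mol. For the other, going from B3LYP-D3(BJ)/def2-SVP to M06-2X/def2-TZVP//B3LYP-D3(BJ)/def2-SVP, in electronic energy in the gas phase, raises the barrier, counted from the separated molecules, by 8.0 kcal/mol.

One level remains, and there going from B3LYP-D3(BJ)/def2-SVP to ωB97X-D/def2-SVP//B3LYP-D3(BJ)/def2-SVP, in electronic energy in the gas phase, raises the barrier, counted from the separated molecules, by 3.9 kcal/mol.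

Now the barriers themselves, which is what you asked for. A barrier quoted for this step always belongs to a named level, and you need the whole row in front of you: with the saddle point and the minima on both sides kept as optimised at B3LYP-D3(BJ)/def2-SVP, the barrier in electronic energy above the separated molecules in the gas phase comes to 13.7 kcal/mol at B3LYP-D3(BJ)/def2-SVP, 18.1 kcal/mol at B3LYP/6-31G(d), 12.6 kcal/mol at B3LYP-D3(BJ)/6-31G(d), 19.1 kcal/mol at M06-2X/6-311+G(d,p), 21.7 kcal/mol at M06-2X/def2-TZVP and 17.6 kcal/mol at ωB97X-D/def2-SVP.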